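In `Fc1ccc([C:2](=[O:8])[CH2:1][B:9]2OCCCO2)cc1>>Fc1ccc([C:2]([O:8][B:9]2OCCCO2)=[CH2:1])cc1`, B9-O8 forms and B9-C1 breaks. As drawn, from left to right, this step is a 1,3-shift of boron from carbon to oxygen in an alpha-boryl ketone. The reactant `[O:8]=[C:2]([CH2:1][B:9]1OCCCO1)c1ccc(F)cc1` is a ketone. C2 carries a double bond to O8, a single bond to C1 and a benzene ring, and a fluorine stands on the ring carbon para to C2. C1 is a methylene carbon with two hydrogens, placed between C2 and B9. B9 is the boron of a six-membered ring made up of boron, two oxygens and three methylene carbons. Each ring oxygen is joined to boron on one side and to an end of the three-carbon chain on the other. In the reactant B9 has three bonds: two to the ring oxygens and one to C1. O8 is a terminal carbonyl oxygen, and it reaches B9 only through the chain of four atoms O8, C2, C1, B9. No formal charge is drawn on any atom on either side of the reaction. Across the step, C1-C2 rises to a double bond and C2-O8 drops to a single bond. New in the product `[CH2:1]=[C:2]([O:8][B:9]1OCCCO1)c1ccc(F)cc1` are the B9-O8 bond and the double bond between C1 and C2: C1 is now a terminal methylene end with no boron on it, O8 links C2 to B9, and B9 bears three oxygens. Harmonic frequencies, geometries and energies all come from B3LYP-D3(BJ)/def2-SVP, gas phase; both barriers are heights above the reactant at its lowest located minimum; throughout this class one molecule passes through the saddle point. A barrier with zero-point energy is the electronic barrier plus the change in the energy that vibrations retain at absolute zero. This step's barrier is 26.8 kcal/mol in electronic energy and 25.2 kcal/mol with zero-point energy: a correction of -1.6 kcal/mol. Four in five corrections among 88 counted steps of this class fall between -2.0 kcal/mol and -0.1 kcal/mol; the median is -1.4 kcal/mol; the step told here lies inside that range. The electronic barrier of a further step, lowered by 1.4 kcal/mol, estimates the barrier with zero-point energy; the margin, 1.3 kcal/mol, was enough for at least four in five counted steps. Checked on this step itself: 25.4 kcal/mol from the rule, 25.2 kcal/mol from the calculation, a distance of 0.2 kcal/mol, inside the margin.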